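How close can a forecast made from the structures alone come to what the calculation gives for this step?

Let us start with what the forecaster could see, and what not. It could see the two structures, the bonds that change, the level and the medium; what it could not see was any number from the calculation. You can stand in the same place, so here is the step as drawn: `CO[c:2]1[cH:10][cH:7][cH:4]c(=O)[o:6]1.CO[C:3]#[C:1]C>>CO[C@@:2]12[CH:10]=[CH:7][C@@H:4](C(=O)[O:6]1)[C:3](OC)=[C:1]2C`.

The step drawn here, read from left to right, is a Diels-Alder reaction of a 2-pyrone with an alkyne.

Partner A is `CO[c:2]1[cH:10][cH:7][cH:4]c(=O)[o:6]1`, which bears C2, C4, O6, C7 and C10, and partner B is `C[C:1]#[C:3]OC`, which bears C1 and C3.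

Read the drawing slowly. C4-C3 and C2-C1 are the two new bonds. C2 carries a methoxy group and the ring oxygen O6, C3 carries a methoxy group, and C1 carries a methyl group. In the product, C7-C10 is drawn as a double bond, and C3-C1 is drawn double where the alkyne had a triple bond.

Now follow the forecaster's thinking. The forecaster reasoned that the methoxy group on C3 would push density onto C1. It judged C2 to be an acceptor site on the ring. The forecaster concluded that the pairing of C1 with C2 would be the primary bonding interaction. C2-C1 should then be fairly advanced at the transition state, and C4-C3 should still be long.

For the height of the barrier, the forecaster thought an alkyne a poor partner compared with an alkene. It also reasoned that the pyrone would have to surrender part of its delocalization and distort. The forecaster judged that these costs would make up most of the barrier. Both forming bonds would still be beyond covalent length and the ring carbons would keep much of their planarity, so the forecaster concluded that the transition state would sit central along the path.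

Now let us go through the calculation one item at a time, beginning with the shape of the path. The path has a single stage.

Take the forming bonds next. In the optimised structure we find C4-C3 measuring 2.15 Å at the transition state. The forecast of 2.60 Å for C4-C3 came out 0.45 Å too long.

At the other end of the alkyne, the calculation has C2-C1 measuring 2.31 Å. The forecast of 2.15 Å for C2-C1 came out 0.16 Å too short.

For a sense of the distance still to go, the new bonds end up as C4-C3 measuring 1.53 Å at the product end of the path and C2-C1 measuring 1.54 Å.

Lengths are one measure, and bond orders are another. The charges are IAO charges and the bond orders are of Wiberg's kind, in the IAO basis, at B3LYP-D3(BJ)/def2-SVP. The two new bonds stand at a bond order of 0.34 for C4-C3 at the transition state and a bond order of 0.27 for C2-C1. Around the ring of partner A there are a bond order of 1.50 for C7-C10, a bond order of 1.34 for C4-C7 and a bond order of 1.27 for C10-C2. The alkyne carbons show a bond order of 2.29 for C3-C1.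

How far along is that? C4-C3 has covered 35% of the way to its product bond order, and C2-C1 has covered 29% of the way to its product bond order. On average the two forming bonds stand at 32% of their change in bond order. The blind forecast that the transition state would be central does not hold: this is an early transition state.

Look next at the two partners and their orbitals. Here the gap from the HOMO of partner B to the LUMO of partner A at B3LYP-D3(BJ)/def2-SVP, 4.7 eV, is smaller than the gap from the HOMO of partner A to the LUMO of partner B at B3LYP-D3(BJ)/def2-SVP, 7.5 eV. Between the partners, partner A has given up 0.07 e of charge at the transition state, and partner B has taken up 0.07 e of charge at the transition state.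

That leaves the energies. What follows is free energy (harmonic, 1 atm) at ωB97X-D/def2-TZVP on geometries from B3LYP-D3(BJ)/def2-SVP in the gas phase wherever nothing else is named, with each barrier counted from the complex of the two partners.

Each partner pays for its deformation, and the electronic distortion energy of partner A at B3LYP-D3(BJ)/def2-SVP in the gas phase, 19.2 kcal/mol, and that of partner B, 18.8 kcal/mol, are about the same. Set against that cost is an electronic interaction energy of -17.8 kcal/mol between the two distorted partners at the transition state at B3LYP-D3(BJ)/def2-SVP in the gas phase.

The step as a whole comes to a reaction energy of -22.3 kcal/mol in free energy (harmonic, 1 atm) between the minima at the two ends of the path at ωB97X-D/def2-TZVP//B3LYP-D3(BJ)/def2-SVP in the gas phase.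

For the climb itself, the calculation offers a barrier of 20.1 kcal/mol in electronic energy above the separated molecules at B3LYP-D3(BJ)/def2-SVP in the gas phase.

The last figure is a barrier of 36.7 kcal/mol in free energy (harmonic, 1 atm) above the complex of the two partners at ωB97X-D/def2-TZVP//B3LYP-D3(BJ)/def2-SVP in the gas phase. The blind forecast of 27.0 kcal/mol for the barrier in free energy (harmonic, 1 atm) above the complex of the two partners at ωB97X-D/def2-TZVP//B3LYP-D3(BJ)/def2-SVP in the gas phase came out 9.7 kcal/mol too low.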